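Take the groups at the reacting atoms, read straight off the drawing: `C[C:6]1(C)[CH:2]=[CH:1][CH:7]=[C:8](c2ccc([N+](=O)[O-])cc2)[S:4]1>>C[C:6](C)=[CH:2]/[CH:1]=[CH:7]\[C:8](c1ccc([N+](=O)[O-])cc1)=[S:4]`. As drawn, from left to right, this step is a six-electron ring opening of a 2H-thiopyran, in which the bond from sulfur to the saturated ring carbon breaks, to an open-chain thiocarbonyl compound with a cis middle double bond. What sits on the saturated carbon? C6 carries two methyl groups, and its other two bonds run to S4 and to C2. And on the other side of the sulfur? S4 links C6 to C8, a ring carbon that bears a phenyl group, and that phenyl group carries a nitro group in the para position. The remaining ring atoms C2, C1 and C7 each carry one hydrogen. How is the ring built? It has six members, with a double bond between C2 and C1, a second between C7 and C8, and the single bond C1-C7 joining them. Which bonds change? S4-C6 breaks, and that is the one bond lost. What replaces it? C6-C2 rises to a double bond, C1-C7 rises to a double bond and S4-C8 rises to a double bond, while C2-C1 drops to a single bond and C7-C8 drops to a single bond. What does each end of the new chain bear? C6 now has three carbon neighbours and S4 is terminal, bound to C8 alone. The geometries come from B3LYP-D3(BJ)/def2-SVP; the barriers, electronic energies in the gas phase, count from the reactant at its lowest located minimum. The barrier of this step: 30.2 kcal/mol at M06-2X/def2-TZVP; 31.2 kcal/mol at ωB97M-V/def2-TZVP; the move, +1.0 kcal/mol. Eight of ten of the 290 steps of its class computed alike show a move between +0.8 kcal/mol and +1.4 kcal/mol, with a median of +1.2 kcal/mol: this step lies inside that span. A next step of this class computed alike: its barrier at M06-2X/def2-TZVP plus the class's median, give or take 0.4 kcal/mol, is what to expect at ωB97M-V/def2-TZVP: it held in eight of ten or more of these steps. Taken as it is, this step's barrier at M06-2X/def2-TZVP misses the one at ωB97M-V/def2-TZVP by 1.0 kcal/mol; counting the median in, the sum is 31.4 kcal/mol, the distance 0.2 kcal/mol: within the allowance. The 290 steps counted include this step.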